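`CCC[NH2+:3][BH3-:7].N#CC[N:4]=[CH2:2]>>CCC[NH:3][BH2:7].N#CC[NH:4][CH3:2]`

`C1CC1[NH2+:3][BH3-:7].N#CC[N:4]=[CH2:2]>>C1CC1[NH:3][BH2:7].N#CC[NH:4][CH3:2]`

One class holds both reactions shown: taken from left to right as drawn, either one is a transfer of two hydrogens from an amine borane to an imine.

The single change between the two structures lies in the group on N3: the propyl member carries an open chain of three carbons there, the cyclopropyl member a three-membered carbon ring. On the left-hand side of each reaction stand the amine borane, with N3 bearing two hydrogens, one of them H3, and bonded to B7, which bears three hydrogens, one of them H7, and the imine, in which the methylene carbon C2 is doubly bonded to N4 and N4 carries a cyanomethyl group. On the right-hand side stand two neutral molecules: one in which N3 has one hydrogen and B7 two, and an amine in which N4 bears the former H3 and C2 is a methyl carbon holding the former H7. In both reactions H3-N4 and H7-C2 form, H3-N3 and B7-H7 break, and C2-N4 drops to a single bond. The formal charges drawn on N3 and B7 are gone on the right-hand side. The changed group sits on N3 on each side, directly on an atom whose bonds change, and is attached through one carbon. B7 is the neighbour of N3; C2 and N4 lie in the other molecule on both sides.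

Neither the kind of energy nor the medium changes: each number is an electronic reaction energy in the gas phase; structures are not part of the comparison: reactants and products are those optimised at B3LYP-D3(BJ)/def2-SVP for both levels; reaction energies are ranked with their signs, the more negative being the lower, and not ranked at 1.0 kcal/mol or less apart; a reaction energy is, for both members, the difference between the separate, relaxed molecules of the two sides, left-hand side subtracted from right-hand side.

At B3LYP/def2-SVP the propyl member shows a reaction energy of -33.9 kcal/mol, the cyclopropyl member one of -35.3 kcal/mol, so that the cyclopropyl member lies 1.4 kcal/mol lower.

Taken at B3LYP-D3(BJ)/def2-SVP, the reaction energy is -34.1 kcal/mol in the propyl member's case and -34.7 kcal/mol in the cyclopropyl member's: too close to call, the difference being 0.6 kcal/mol.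

The cyclopropyl member's reaction energy less the propyl member's equals the energy of an exchange on paper, in which the cyclopropyl member's reaction runs forwards and the propyl member's backwards.

Putting B3LYP-D3(BJ)/def2-SVP in place of B3LYP/def2-SVP shifts the propyl member's reaction energy by -0.2 kcal/mol and the cyclopropyl member's by +0.6 kcal/mol: the difference goes from -1.4 kcal/mol to -0.6 kcal/mol, a change of 0.8 kcal/mol.

The count for this class covers 152 pairs built from 126 reactions: signs aside, the median is 0.3 kcal/mol for a reaction energy's shift and 0.2 kcal/mol for a difference's change, and 0.7 kcal/mol bounds the change in eight pairs out of ten; a lower member is named at B3LYP/def2-SVP in 98 pairs; at B3LYP-D3(BJ)/def2-SVP that member stays lower in 90, gives way in none, and the call is too close in 8; the pairs counted for the class include this pair.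

For a pair of the class that was not counted, the difference at B3LYP/def2-SVP is kept as the estimate at B3LYP-D3(BJ)/def2-SVP, with 0.7 kcal/mol either way covering eight cases out of ten; the ranking is kept in 90 of 98 ranked pairs; one reaction energy alone shifts by 0.3 kcal/mol in the median, more than the 0.2 kcal/mol of a difference but short of double; agreement between the two settings is counted; the accuracy of either level is a separate matter.

For this pair the rule is off by 0.8 kcal/mol, a miss outside the 0.7 kcal/mol that covers eight pairs in ten; and a ranking is possible at B3LYP/def2-SVP (the cyclopropyl member lower) but not at B3LYP-D3(BJ)/def2-SVP.

How often such an estimate holds was counted on some computed cases of the class; for further cases it may hold less often.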